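The forecaster in this case had a drawing to work from, along with the bonds that change and the level and medium of the calculation; it had no number from that calculation. The drawing is `C[SiH:9](C)[CH2:3][C:2](C1OCCO1)=[O:6]>>C[SiH:9](C)[O:6][C:2](C1OCCO1)=[CH2:3]`. On the left, Si9 carries two methyl groups and one hydrogen and is bonded to the methylene carbon C3. C3 is joined to the carbonyl carbon C2, and C2 carries O6 as its carbonyl oxygen. The remaining substituent on C2 is a ring. That ring is five-membered and holds two oxygens, and the carbon that links it to the rest of the molecule is bonded to both of them. On the right, Si9 is bonded to O6, and C2 stands in a double bond to C3. Reading across the arrow, Si9-O6 forms and Si9-C3 breaks, while C2-O6 drops to a single bond and C3-C2 rises to a double bond. The drawing shows no change in the ring.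

The step drawn here, read from left to right, is a 1,3-shift of a silyl group from carbon to oxygen.

The forecaster reasoned that the migration would pass through a cyclic arrangement with silicon bound to both C3 and O6. It pictured silicon as formally pentacoordinate there, carrying the two methyl groups and the hydrogen as well. The forecaster thought silicon would tolerate such expanded coordination reasonably well. It argued that the cycle would cost energy, and that the small groups on silicon would leave room for a trigonal-bipyramidal geometry. The forecaster concluded that the strong affinity of silicon for oxygen would carry the reaction downhill. The forecaster expected a barrier of the height it thought normal for thermal silyl shifts.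

The forecaster expected Si9-C3 to be stretched at the transition state because C3 should be taking on double-bond character and electron density should be shifting into an enolate-like framework. It reasoned that oxygen would coordinate readily to silicon in a hypervalent fashion, so Si9-O6 should be fairly short at that point. The forecaster judged that a downhill step through such a concerted cyclic geometry would have a central transition state.

The calculation takes up the same questions one at a time, and this discussion stays with this one step. How high is the climb? What follows is electronic energy at ωB97X-D/def2-TZVP on geometries from B3LYP-D3(BJ)/def2-SVP in the gas phase wherever nothing else is named, with each barrier counted from the reactant at its lowest located minimum. The step comes with a -7.2 kcal/mol reaction energy in electronic energy between the separate, relaxed molecules of the two sides at ωB97X-D/def2-TZVP//B3LYP-D3(BJ)/def2-SVP in the gas phase. With the saddle point and the minima on both sides kept as optimised at B3LYP-D3(BJ)/def2-SVP, the barrier in electronic energy above the reactant at its lowest located minimum in the gas phase comes to 36.2 kcal/mol at B3LYP-D3(BJ)/def2-SVP, 35.1 kcal/mol at B3LYP-D3(BJ)/6-31G(d), 33.2 kcal/mol at PBE0-D3(BJ)/def2-TZVP, 32.8 kcal/mol at ωB97M-V/def2-TZVP and 36.0 kcal/mol at ωB97X-D/def2-TZVP. The blind forecast of 30.0 kcal/mol for the barrier in electronic energy above the reactant at its lowest located minimum at ωB97X-D/def2-TZVP//B3LYP-D3(BJ)/def2-SVP in the gas phase was 6.0 kcal/mol too low.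

What does the saddle point look like? The optimised structure has a single imaginary frequency of 447i cm-1. Of the stretching of the two forming and breaking bonds in the imaginary mode, Si9-C3 makes up 68%, and of the stretching of the two forming and breaking bonds in the imaginary mode, Si9-O6 makes up 32%.

The carbon side of the migration comes next. The computed path starts from Si9-C3 at 1.92 Å at the reactant end of the path and reaches Si9-C3 at 2.28 Å at the transition state. The forecast of 2.25 Å for Si9-C3 was 0.03 Å too short, which counts as a hit.

On the oxygen side, the path ends with Si9-O6 at 1.70 Å at the product end of the path, and the saddle point has Si9-O6 at 2.00 Å at the transition state. The forecast of 1.95 Å for Si9-O6 was 0.05 Å too short, which counts as a hit.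

The electronic description of the same structure can now be read. Charges are IAO charges and bond orders are Wiberg bond orders in the IAO basis, at B3LYP-D3(BJ)/def2-SVP. Si9 carries 0.98 e on Si9 at the reactant end of the path and 1.06 e on Si9 at the transition state. The calculation places -0.42 e on O6 at the reactant end of the path and -0.52 e on O6 at the transition state. C3 holds -0.58 e on C3 at the reactant end of the path and -0.52 e on C3 at the transition state.

The saddle point has Si9-O6 with a bond order of 0.40 and Si9-C3 with a bond order of 0.37. Its carbon framework shows C3-C2 with a bond order of 1.40 and C2-O6 with a bond order of 1.37. Along the path the bonds change in one stage.

How far have the bonds come? Si9-O6 stands at 51% of its change in bond order at the transition state, and Si9-C3 stands at 56% of its change in bond order. On average the two forming and breaking bonds stand at 54% of their change in bond order. Si9-C3 and Si9-O6 are about equally far along at the transition state. As to where the saddle point lies between the two ends of the path, the blind forecast that the transition state would be central holds: the saddle point is central.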